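`CC[n:7]1[n:5][c:6](CC(C)C)[o:8][c:4]1=O`

C6-O8 and N7-C4 are the bonds to settle in `CC[n:7]1[n:5][c:6](CC(C)C)[o:8][c:4]1=O>>CC[N-:7][N+:5]#[C:6]CC(C)C.O=[C:4]=[O:8]`. As drawn, from left to right, this step is a loss of carbon dioxide from a 1,3,4-oxadiazol-2(3H)-one to a nitrile imine.

What is the molecule on the left? The reactant `CC[n:7]1[n:5][c:6](CC(C)C)[o:8][c:4]1=O` is a single five-membered ring with a carbonyl group. Its ring runs N7, N5, C6, O8, C4 and back to N7. C4 is the carbonyl carbon, bonded to an exocyclic oxygen as well as to O8 and N7.

What sits at the reacting atoms? N7 bears an ethyl group. C6 bears an isobutyl group, attached through its methylene end.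

What stands on the right? There are two molecules. In the nitrile imine `CC[N-:7][N+:5]#[C:6]CC(C)C`, N7 carries a formal negative charge and N5 a formal positive charge. In carbon dioxide, `O=[C:4]=[O:8]`, C4 stands between O8 and the oxygen of the former carbonyl group.

Which bonds are new, and which are gone? No bond forms between atoms that were apart. C6-O8 breaks and N7-C4 breaks, and the ring is cut at two places. C4 leaves with both of its oxygens. C4-O8 rises to a double bond, and C6-N5 rises to a triple bond.

Both levels are run on one set of geometries, from B3LYP-D3(BJ)/def2-SVP; a reaction energy is the difference between the separate, relaxed molecules of the two sides; the comparison is of electronic energies in the gas phase. For this step the calculation gives a reaction energy of 50.2 kcal/mol at B3LYP-D3(BJ)/def2-SVP and of 43.0 kcal/mol at B3LYP-D3(BJ)/def2-TZVP; that is a shift of -7.2 kcal/mol. Within the class, over 111 counted steps, the shift has its median at -7.5 kcal/mol; -7.9 kcal/mol to -6.9 kcal/mol holds eight of ten; this step, one of those counted, lies inside that span. Given a further step of the class, the reaction energy at B3LYP-D3(BJ)/def2-TZVP is estimated as the one at B3LYP-D3(BJ)/def2-SVP less 7.5 kcal/mol, usually to within 0.6 kcal/mol (how far that span reaches from its median); the margin is on the shift between the two levels alone, not on how accurate either level is. Worked on this step, 50.2 kcal/mol less 7.5 kcal/mol makes 42.7 kcal/mol, where B3LYP-D3(BJ)/def2-TZVP gives 43.0 kcal/mol; the difference, 0.3 kcal/mol, is inside the margin.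

How often such an estimate holds was counted on some computed cases of the class; for further cases it may hold less often.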